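A: The bonds to make and break come straight out of the drawing: `C/[C:5]([N:3]=[N+:8]=[N-:9])=[N:2]\c1ccc(-c2ccccn2)cc1>>C[c:5]1[n:3][n:8][n:9][n:2]1-c1ccc(-c2ccccn2)cc1`. N2-N9 forms and closes the ring, and no bond breaks outright. N2-C5 and N3-N8 drop to single bonds, while C5-N3 gains double-bond character.

B: The product then holds a new ring of five atoms, four nitrogens and one carbon. What do we call the step?

A: The step drawn here, read from left to right, is an azide-tetrazole ring closure.

B: How high is the saddle point above the open azide? And does that height stay put when the energy is counted in other ways?

A: For every energy from here on, the level is ωB97M-V/def2-TZVP//B3LYP-D3(BJ)/def2-SVP in the gas phase and the energies are given in electronic energy, unless something else is named; a barrier is counted from the minimum at the reactant end of the path. The ring closure has a barrier of 14.8 kcal/mol in electronic energy above the minimum at the reactant end of the path at ωB97M-V/def2-TZVP//B3LYP-D3(BJ)/def2-SVP in the gas phase.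

B: Add the zero-point energy.

A: The calculation gives a barrier of 14.3 kcal/mol in electronic energy with zero-point energy above the minimum at the reactant end of the path at ωB97M-V/def2-TZVP//B3LYP-D3(BJ)/def2-SVP in the gas phase.

B: The enthalpy of activation is the difference in enthalpy between the saddle point and the reactant minimum, with zero-point and thermal terms included.

A: Here the step has a barrier of 13.8 kcal/mol in enthalpy above the minimum at the reactant end of the path at ωB97M-V/def2-TZVP//B3LYP-D3(BJ)/def2-SVP in the gas phase.

B: And free energy?

A: The ring closure shows a barrier of 14.8 kcal/mol in free energy (harmonic, 1 atm) above the minimum at the reactant end of the path at ωB97M-V/def2-TZVP//B3LYP-D3(BJ)/def2-SVP in the gas phase.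

B: What happens when the low modes get their own treatment?

A: That version of the climb comes out as a barrier of 14.8 kcal/mol in free energy (low modes after Grimme, 1 atm) above the minimum at the reactant end of the path at ωB97M-V/def2-TZVP//B3LYP-D3(BJ)/def2-SVP in the gas phase.

B: Now change the standard state.

A: The step then has a barrier of 14.8 kcal/mol in free energy (harmonic, 1 M) above the minimum at the reactant end of the path at ωB97M-V/def2-TZVP//B3LYP-D3(BJ)/def2-SVP in the gas phase. With the low modes treated as well, it has a barrier of 14.8 kcal/mol in free energy (low modes after Grimme, 1 M) above the minimum at the reactant end of the path at ωB97M-V/def2-TZVP//B3LYP-D3(BJ)/def2-SVP in the gas phase.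

B: Keep the geometries and change the method. What then?

A: The barrier in electronic energy above the minimum at the reactant end of the path in the gas phase, always with the saddle point and the minima on both sides as optimised at B3LYP-D3(BJ)/def2-SVP, comes to 14.1 kcal/mol at B3LYP-D3(BJ)/def2-SVP, 12.8 kcal/mol at B3LYP/6-31G(d), 14.4 kcal/mol at B3LYP-D3(BJ)/def2-TZVP, 15.6 kcal/mol at ωB97X-D/def2-SVP and 14.8 kcal/mol at ωB97M-V/def2-TZVP.

B: How does each compare with the level of the geometry itself?

A: In electronic energy in the gas phase, the change from B3LYP-D3(BJ)/def2-SVP to B3LYP/6-31G(d)//B3LYP-D3(BJ)/def2-SVP lowers the barrier, counted from the minimum at the reactant end of the path, by 1.3 kcal/mol. Next, in electronic energy in the gas phase, the change from B3LYP-D3(BJ)/def2-SVP to B3LYP-D3(BJ)/def2-TZVP//B3LYP-D3(BJ)/def2-SVP moves the barrier, counted from the minimum at the reactant end of the path, by 0.3 kcal/mol, which counts as about the same. Finally, in electronic energy in the gas phase, the change from B3LYP-D3(BJ)/def2-SVP to ωB97X-D/def2-SVP//B3LYP-D3(BJ)/def2-SVP raises the barrier, counted from the minimum at the reactant end of the path, by 1.5 kcal/mol.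

B: Where does the step lead once the ring has closed?

A: The step has a -11.8 kcal/mol reaction energy in electronic energy between the minima at the two ends of the path at B3LYP-D3(BJ)/def2-SVP in the gas phase. It also has a -18.3 kcal/mol reaction energy in electronic energy between the minima at the two ends of the path at ωB97M-V/def2-TZVP//B3LYP-D3(BJ)/def2-SVP in the gas phase.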